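`[Cu:3]<-1(<-[C:5]2N(c3c(cc(cc3C)C)C)C=CN2c2c(C)cc(C)cc2C)([B:2]2OC(C(C)(C)O2)(C)C)<-[CH2:4]=[CH:1]1CN(CC#N)C(=O)[C@H](C(C)(C)C)N`

Next to Cu3 I find a pinacol boryl group at B2 and an alkene held through C1 and C4. I write the step out: `[Cu:3]<-1(<-[C:5]2N(c3c(cc(cc3C)C)C)C=CN2c2c(C)cc(C)cc2C)([B:2]2OC(C(C)(C)O2)(C)C)<-[CH2:4]=[CH:1]1CN(CC#N)C(=O)[C@H](C(C)(C)C)N>>[Cu:3]([C@@H:1]([CH2:4][B:2]1OC(C)(C)C(C)(C)O1)CN(CC#N)C(=O)[C@@H](N)C(C)(C)C)<-[C:5]1N(C=CN1c1c(cc(C)cc1C)C)c1c(C)cc(cc1C)C`. In the starting complex Cu3 holds a dimesityl imidazolylidene carbene. Arrows mark ligand atoms that lend electrons to the metal, and arrows from neighbouring carbons stand for one side-on hold. C1 carries the side chain, an amide with a cyanomethyl group on its nitrogen and an amino group on its acyl part. What happens here is the shift of a boryl group from copper to the end carbon of a bound alkene. As drawn, C4-B2 forms while Cu3-B2 and Cu3-C4 break. The drawing fixed the direction of addition, the calculation did not choose it, and the direction that puts Cu3 on C4 is not part of this account. No other reactive group of the molecule was examined. The source of the energies and geometries is a neural network potential, OrbMol v2; OrbMol v2 approximates ωB97M-V/def2-TZVPD, and a small network taught at that level on like steps corrected both geometries and energies. All three points were treated with paired spins, as a singlet.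

The forecaster saw the structures, the type of step, the method and a remark on the start, and no number. The forecaster judged the Cu3-B2 bond weak and polarised, with the electron-rich boron group pushing hard from its place opposite the carbene. It reasoned that copper fed electron density into the empty antibonding orbital of the terminal alkene, while the empty orbital on B2 took electrons from the alkene as C4 swung towards it, through a compact cyclic saddle point. It expected boron to go to the unhindered terminal carbon C4 and copper to stay on the substituted carbon C1, where the electron-withdrawing amide nitrogen beside it would stabilise the developing carbon-copper bond. The forecaster judged that the mesityl rings sat away from the reaction plane and cost little, with slight crowding from the pinacol methyls and the side chain. It reasoned that the start was already a side-on complex, leaving only the rotation of the alkene into the plane and the cyclic shift itself to pay for. It expected a strongly downhill step, as a weak copper-boron bond and a carbon-carbon pi bond gave way to a strong carbon-boron bond and a copper-alkyl sigma bond, perhaps helped by weak contact from the amide oxygen or nitrile to copper. It judged the saddle point early to middle, with boron still bridging and Cu3-B2 only modestly stretched.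

I turn to the calculation. I follow the boron first. In the first minimum Cu3-B2 is 2.04 Å, at the transition state 2.12 Å. The guess of 2.22 Å for Cu3-B2 in the transition structure turned out 0.10 Å too long. No length is given for C4-B2 at the transition state, where the method is less sure. In the second minimum C4-B2 reads 1.56 Å. Now I check the alkene carbons. In the first minimum Cu3-C4 is 2.03 Å, at the saddle point 2.03 Å, in the second minimum 3.00 Å. C1-C4 is 1.39 Å in the first minimum, 1.48 Å in the transition structure and 1.54 Å in the second minimum. Cu3-C1 is 2.09 Å in the first minimum, 2.01 Å in the transition structure and 1.97 Å in the second minimum. I look at the carbene too. At the saddle point Cu3-C5 comes to 1.91 Å; it is 1.97 Å in the first minimum and 1.93 Å in the second minimum. Energies come last. The zero is the starting form, with gas-phase electronic energy. I find an 11.9 kcal/mol barrier. The barrier is that of a single initial conformer. On the barrier the forecaster gave 12.0 kcal/mol, which is 0.1 kcal/mol too high. Counted from the start, the final form is 25.3 kcal/mol lower. For the end minus the start the forecast stood at -26.0 kcal/mol, 0.7 kcal/mol too low. I also note 37.2 kcal/mol for the reverse step.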